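In `O=[C:9]=[N:4]CO.C[CH:8]=O>>C[C:8](=O)[C:9](=O)[NH:4]CO`, C9-C8 and N4-H8 have to be made and C8-H8 has to be broken: what does that mean at the atoms, and how high is the barrier?

Sorted by what happens to the bonds, this step stands with steps that start from two molecules, from a public data set, recomputed at one level, in which likewise a carbon-carbon bond forms, a hydrogen-nitrogen bond forms, a carbon-hydrogen bond breaks and a carbon-nitrogen double bond becomes a single bond. The class takes in which changing bonds share an atom and leaves out all else in a structure; in size the members go up to 10 non-hydrogen atoms.

Take the two molecules in turn. The left one is an isocyanate: C9 is the central carbon of a chain of oxygen, carbon and nitrogen joined by two double bonds, and N4 carries a hydroxymethyl group, a methylene carbon with a hydroxyl group on it. The right one is acetaldehyde. Its C8 is the carbonyl carbon, and it bears a methyl group, a doubly bonded oxygen and the hydrogen H8. That hydrogen changes partner: C8-H8 breaks and N4-H8 forms. C8 takes up C9 in its place, and C9-C8 is the new carbon-carbon bond. N4-C9 drops to a single bond. At the saddle point the reacting atoms C8, C9, N4 and H8 form a ring of four atoms. The product is an amide joined directly to a ketone: C9-C8 links the two carbonyl carbons, C8 now bears the methyl group, its oxygen and C9, and N4 now bears the former H8, C9 and the hydroxymethyl group.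

The two barriers told here count from the separated molecules; in this class two molecules meet at the saddle point; all at B3LYP-D3(BJ)/def2-SVP in the gas phase, the geometries and harmonic frequencies too. The zero-point energy is the vibrational energy left at absolute zero; the saddle point's share less the starting point's is added to the electronic barrier. -2.5 kcal/mol: that is the correction of this step, whose barrier is 65.7 kcal/mol in electronic energy and 63.2 kcal/mol with zero-point energy. Among 75 steps of this class the correction runs from -2.5 kcal/mol to -0.5 kcal/mol in four cases of five, with -1.8 kcal/mol as its median; the step told here lies at the lower end of that range. For a further step of the class: its electronic barrier less 1.8 kcal/mol, margin 1.3 kcal/mol: enough in at least four of five counted steps. Checked on this step itself: 63.9 kcal/mol from the rule, 63.2 kcal/mol from the calculation, a distance of 0.7 kcal/mol, inside the margin.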